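A: What can be said about this barrier before anything is computed for this molecule?

B: Start with the drawing. What is the reactant?

A: It is `C[CH2:2][CH:5](O)[NH:8][CH:4](C)C`. C5 carries the hydroxyl group, N8 and the ethyl group that begins at C2. On the other side of N8 sits C4, with two methyl groups and H4.

B: And the products?

A: `C[C:4](C)=[NH+:8][CH-:5]O` and `C[CH3:2]`. C5-C2 breaks, C4-H4 breaks, and C2-H4 forms. The ethyl group leaves C5 and takes H4 with it as ethane. In the drawing of the other fragment C4-N8 rises to a double bond, N8 bears a positive formal charge and C5 a negative one.

B: One molecule in, two out. Which set of reactions do you compare it with, and by what is that set defined?

A: The definition comes now, and the count behind it.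

The class is defined by the bonds that form, break and change their bond order (C2-H4 forms, C5-C2 and C4-H4 break, and C4-N8 changes its bond order), by one reactant molecule and by the RGD1 data set, computed anew at B3LYP-D3(BJ)/def2-SVP; nothing else is shared by rule. The numbers of the class are counted over 43 of the reactions of this class from the RGD1 data set that we have computed anew, each with a path of our own that joins its two ends.

B: Before you quote an energy, state the convention.

A: Here energies are given in electronic energy at ωB97M-V/def2-TZVP//B3LYP-D3(BJ)/def2-SVP in the gas phase, unless something else is named, and a barrier is counted from the minimum at the reactant end of the path. Over those reactions the count yields a median barrier of the class of 83.9 kcal/mol in electronic energy above the minimum at the reactant end of the path. Toward the bottom of the spread lies a 10th-percentile barrier of the class of 74.2 kcal/mol.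

B: That median is the anchor. What does the card say for our molecule, and how did that turn out?

A: For this reaction, the class card's estimate of 83.9 kcal/mol for the barrier in electronic energy above the minimum at the reactant end of the path at ωB97M-V/def2-TZVP//B3LYP-D3(BJ)/def2-SVP in the gas phase, made without this reaction, came out 1.3 kcal/mol too low.

B: How does such an estimate do across the set itself?

A: Leaving members out in turn yields a mean absolute error of 5.2 kcal/mol for the card's own estimate of the barrier in electronic energy (the median of the other members), each member left out in turn. As a count, for 28% of the members the left-out estimate lies within two kcal/mol of the calculated barrier.

B: Now the case's own energies.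

A: The calculation finds a barrier of 85.2 kcal/mol in electronic energy above the minimum at the reactant end of the path at ωB97M-V/def2-TZVP//B3LYP-D3(BJ)/def2-SVP in the gas phase. Across the whole step it has a reaction energy of 53.1 kcal/mol in electronic energy between the minima at the two ends of the path at ωB97M-V/def2-TZVP//B3LYP-D3(BJ)/def2-SVP in the gas phase.

B: Where on the path does the saddle point lie?

A: By the computed path, the saddle point is central.

B: Two bonds break. How far has C5-C2 come against C4-H4?

A: A word on the measure: the bond orders are of Wiberg's kind, in the IAO basis, at B3LYP-D3(BJ)/def2-SVP. By that measure, at the transition state, C5-C2 is further along than C4-H4.

B: Then the lengths. What does the set show for the bond that forms?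

A: Its transition states show a median C2-H4 length of 1.47 Å at the transition states of the class, between a 10th-percentile C2-H4 length of 1.31 Å and a 90th-percentile C2-H4 length of 1.53 Å.

B: And the card's estimates for our three bonds?

A: For the forming bond, the class card's estimate of 1.47 Å for C2-H4 at the transition state, made without this reaction, came out 0.03 Å too long. For the carbon-carbon bond, the class card's estimate of 2.61 Å for C5-C2 at the transition state, made without this reaction, came out 0.04 Å too long. For the bond from C4 to the hydrogen, the class card's estimate of 1.35 Å for C4-H4 at the transition state, made without this reaction, came out 0.03 Å too short.

B: Give me the computed geometry itself to set beside them.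

A: The optimised saddle point has 1.44 Å for C2-H4 and 2.57 Å for C5-C2 and 1.38 Å for C4-H4 at the transition state.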